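`N#CC[C:5]#[N+:6][S-:8].C[CH:1]=[O:9]`

The one position that varies here is the group on C5, and five groups are tried there: cyanomethyl, difluoromethyl, trifluoromethyl, methyl and hydrogen. What do the five members share?

As drawn for the cyanomethyl member, the reaction is `N#CC[C:5]#[N+:6][S-:8].C[CH:1]=[O:9]>>C[C@H:1]1[S:8][N:6]=[C:5](CC#N)[O:9]1`. The partner is the same aldehyde throughout, `C[CH:1]=[O:9]`. Two bonds form in every member, C5-O9 and S8-C1. C5-N6 drops from a triple to a double bond, and O9-C1 drops to a single bond. In each chain, N6 carries a formal positive charge and S8 a formal negative one. The product, here `C[C@@H]1OC(CC#N)=NS1`, is a five-membered ring of two carbons, one oxygen, one nitrogen and one sulfur.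

Where does the change sit, and how do the members group? The varied group stands directly on C5, the atom that takes up O9, while N6 and S8 lie beyond C5 along the chain. C1 belongs to the aldehyde and carries nothing that varies. In `[CH:5]#[N+:6][S-:8]`, C5 bears a hydrogen. In the other four a carbon stands on C5: it bears three hydrogens in `CC#[N+][S-]`, a cyano group in `N#CCC#[N+][S-]`, two fluorines in `FC(F)C#[N+][S-]` and three fluorines in `FC(F)(F)C#[N+][S-]`. The atoms that take up the new bonds stay the same across all five.

How high is the climb in each member? Unless something else is named, an energy here is an electronic energy at ωB97M-V/def2-TZVP on geometries from B3LYP-D3(BJ)/def2-SVP in the gas phase, and a barrier is counted from the separated molecules. Across the series, in rising order of the barrier in electronic energy above the separated molecules at ωB97M-V/def2-TZVP//B3LYP-D3(BJ)/def2-SVP in the gas phase: the cyanomethyl member, 1.9 kcal/mol; the difluoromethyl member, 3.3 kcal/mol, and the methyl member, 3.7 kcal/mol, and the trifluoromethyl member, 4.0 kcal/mol, about the same; the hydrogen member, 6.2 kcal/mol. The five barriers span a range of 4.3 kcal/mol between the lowest and the highest value of the barrier in electronic energy above the separated molecules at ωB97M-V/def2-TZVP//B3LYP-D3(BJ)/def2-SVP in the gas phase in the series.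

What does the saddle point itself look like? For this question and the ones behind it, by bond order is meant the Wiberg bond order in the IAO basis, by charge the IAO charge, at B3LYP-D3(BJ)/def2-SVP. Where along the path does it stand? The transition state is early in all five members.

Which lengths do the two new bonds have there? The optimised structures have C5-O9 at 1.96 Å and S8-C1 at 2.60 Å at the transition state of the cyanomethyl member, and C5-O9 at 1.94 Å and S8-C1 at 2.63 Å at the transition state of the difluoromethyl member. The calculation places C5-O9 at 1.97 Å and S8-C1 at 2.54 Å at the transition state of the methyl member, and C5-O9 at 1.95 Å and S8-C1 at 2.64 Å at the transition state of the hydrogen member. At the transition state of the trifluoromethyl member, S8-C1 and C5-O9 are about equally far along, with C5-O9 at 1.94 Å and S8-C1 at 2.70 Å at the transition state of the trifluoromethyl member.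

Does the S8-C1 distance at the transition state go along with the barrier?

Among the five members, in three of the five pairs that differ in both, the lower barrier in electronic energy above the separated molecules at ωB97M-V/def2-TZVP//B3LYP-D3(BJ)/def2-SVP in the gas phase goes with the shorter S8-C1 distance at the transition state, in the other two with the longer: the two do not go one way together; in two further pairs the barrier differs though that distance does not.

Now the charge on C5. In rising order of the charge on C5 at the transition state: the hydrogen member, 0.07 e; the trifluoromethyl member, 0.15 e; the difluoromethyl member, 0.18 e; the cyanomethyl member, 0.23 e, and the methyl member, 0.25 e, about the same.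

Does the charge on C5 at the transition state go along with the barrier?

Among the five members, in every pair that differs in both, the lower barrier in electronic energy above the separated molecules at ωB97M-V/def2-TZVP//B3LYP-D3(BJ)/def2-SVP in the gas phase goes with the more positive charge on C5 at the transition state; in one further pair the barrier differs though that charge does not.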